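How much energy does it take to pull this four-membered ring open? Here is the step on the page: `c1coc([C@@H:7]2[N:5]=[CH:4][CH2:2]2)n1>>c1coc(/[CH:7]=[N:5]\[CH:4]=[CH2:2])n1`. The step drawn here, read from left to right, is a four-electron ring opening of a 1-azetine.

Start with what the drawing tells a bench chemist. The ring is made of C2, C4, N5 and C7. C7 carries one hydrogen and the oxazole ring, C2 is a methylene, and C4 and N5 share the ring's double bond. Only one bond has to break, C2-C7, and no two atoms that were apart become joined. The rest is a reshuffle: C2-C4 rises to a double bond, N5-C7 rises to a double bond, and C4-N5 drops to a single bond. The oxazole ring stands right on C7, one end of the bond that goes.

That leaves some plain questions. Do all four changes happen in one move, or does the ring break and leave something sitting in between? How far has each bond got at the top of the climb? Does charge pile up on either end of the breaking bond? And where does the step finish, below the ring or above it?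

The path has a single stage. The optimised ring has C2-C7 measuring 1.57 Å at the reactant end of the path, and the top of the path has C2-C7 measuring 2.15 Å at the transition state. Bond orders are Wiberg bond orders in the IAO basis and charges are IAO charges, at B3LYP-D3(BJ)/def2-SVP. The breaking bond carries a bond order of 0.53 for C2-C7 at the transition state, and C2-C7 has made 47% of its change in bond order. What about the three bonds that shift? The same structure shows a bond order of 1.31 for C2-C4, a bond order of 1.29 for N5-C7 and a bond order of 1.62 for C4-N5. This is a central transition state.

Now the two ends of the breaking bond. For C2, the calculation has a charge of -0.29 e on C2 at the reactant end of the path and then a charge of -0.33 e on C2 at the transition state. For C7, it has a charge of -0.01 e on C7 at the reactant end of the path and then a charge of 0.03 e on C7 at the transition state.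

That brings us to the price of opening the ring. Energies are given in electronic energy at ωB97M-V/def2-TZVP//B3LYP-D3(BJ)/def2-SVP in the gas phase, unless something else is named, and a barrier is counted from the reactant at its lowest located minimum. The ring opening faces a 37.8 kcal/mol barrier in electronic energy above the reactant at its lowest located minimum at ωB97M-V/def2-TZVP//B3LYP-D3(BJ)/def2-SVP in the gas phase. The open chain closes the step with a reaction energy in electronic energy between the separate, relaxed molecules of the two sides at ωB97M-V/def2-TZVP//B3LYP-D3(BJ)/def2-SVP in the gas phase that comes to -3.2 kcal/mol.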